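Take the step as drawn: `C[N+:5](C)([CH2:1][CH3:6])[CH-:3]c1ccc(F)cc1>>[CH2:6]=[CH2:1].C[N:5](C)[CH2:3]c1ccc(F)cc1`. What sits on and next to the reacting atoms? On the left you have one molecule, an ammonium ylide. N5 bears a formal plus charge and two methyl groups, and its bond to C1 belongs to an ethyl group that ends in C6. Right beside N5, C3 bears a formal minus charge and a fluorophenyl ring, with the fluorine para to the ring carbon bonded to C3. And H6? It is one of the three hydrogens on C6, the methyl end of that ethyl group.

As drawn, from left to right, this step is an alpha',beta elimination of a free ammonium ylide over five centres, the ylide carbon taking the beta hydrogen, giving an alkene and a tertiary amine.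

What do you find on the right? Two molecules. One is ethene, `[CH2:6]=[CH2:1]`, made of C6 and C1 with their hydrogens. The other is the tertiary amine `C[N:5](C)[CH2:3]c1ccc(F)cc1`, in which C3 is a methylene carbon between N5 and the fluorophenyl ring. Which bond is new? H6-C3 forms. Which bonds are gone? H6-C6 breaks, and C1-N5 breaks, which parts the two product molecules from one another. Neither N5 nor C3 bears a formal charge on the right. And what of the two carbons of ethene? C6-C1 rises to a double bond.

Each reaction energy is the difference between the separate, relaxed molecules of the two sides: what the product side has, less what the reactant side has; the level is B3LYP-D3(BJ)/def2-SVP in the gas phase, for geometries and harmonic frequencies too; the class is one in which one molecule becomes two. This step's reaction energy is -28.5 kcal/mol in electronic energy and -32.0 kcal/mol with zero-point energy: a correction of -3.5 kcal/mol. The correction is a change in zero-point energy, the energy that every vibration keeps even at absolute zero: two molecules made from one have fewer vibrations together than the one had. Over all 8,144 computed steps in which one molecule becomes two, whatever their class, none larger than 24 non-hydrogen atoms, the corrections have their median at -3.8 kcal/mol; -5.0 kcal/mol to -2.4 kcal/mol holds four in five; for any such step of a class not counted here: take 3.8 kcal/mol off its electronic reaction energy; margin 1.4 kcal/mol. For the 34 steps counted in this class alone the correction has a median of -3.4 kcal/mol and spans -3.7 kcal/mol to -3.0 kcal/mol in four cases of five; this step's own correction lies inside that range. With the class known, take 3.4 kcal/mol off a further step's electronic reaction energy to get the one with zero-point energy, with a margin of 0.4 kcal/mol, that range's farthest reach from its median; the two margins come from how far the corrections scatter; the error of the level itself is in neither. Here the rule by the count of molecules yields -32.3 kcal/mol and the calculation -32.0 kcal/mol: a gap of 0.3 kcal/mol, inside that rule's margin of 1.4 kcal/mol. The class's rule on this step: -28.5 kcal/mol less 3.4 kcal/mol gives -31.9 kcal/mol, 0.1 kcal/mol from the computed -32.0 kcal/mol, inside the class's margin of 0.4 kcal/mol; the nearer estimate is the class's.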